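As drawn, the reactant `C[C@@:6]12[C:2](=[O:7])[CH2:3][C@@H:5]1[NH:9]2` is a four-membered ketone ring that shares one edge, C6 to C5, with a three-membered ring closed by the nitrogen N9. C6 has no hydrogen: it carries a methyl group and is bonded to the carbonyl carbon C2, to C5 and to N9. C2 bears the oxygen O7 and is flanked on its other side by the methylene carbon C3. The products are carbon monoxide, `[O+:7]#[C-:2]`, and an imine with a vinyl group, `[H]/[N:9]=[C:6](/C)[CH:5]=[CH2:3]`. To get from one drawing to the other, three bonds break: C3-C2, C6-C2 and N9-C5. In the drawings C5-C3 rises to a double bond, C6-N9 rises to a double bond as well, and C2-O7 rises to a triple bond.

The forecaster reasoned that C6-C2 would be the easiest of these to break, since C6 carries the methyl group and sits next to a nitrogen lone pair that could support it. It reasoned that N9-C5 would find its driving force only once C6-C2 had loosened. At the saddle point C6-C2 was therefore expected to be greatly stretched, and N9-C5 was expected to be only slightly longer than in the reactant. For the barrier, the forecaster thought that opening two small rings would help, but that breaking three bonds at once would keep the cost up.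

The data set of Grambow, Pattanaik and Green gives the saddle point and the energies at ωB97X-D3/def2-TZVP: electronic energies in the gas phase, each side as the set optimised it, the molecules of a side together as one complex. Ours, at B3LYP-D3(BJ)/def2-SVP on the set's geometries, are the bond orders (Wiberg, IAO basis), the IAO charges and any energy named at that level. The set checked that the motion of the imaginary mode fits the bonds that change, and it reports no path followed down from the saddle point.

How long are the three breaking bonds at the saddle point? The optimised structure has 2.00 Å for C3-C2 and 2.11 Å for N9-C5 and 1.75 Å for C6-C2 at the transition state. For the bond from the carbonyl carbon to C6, the forecast of 2.25 Å for C6-C2 was 0.50 Å too long. The forecast of 1.62 Å for N9-C5 was 0.49 Å too short. The bond orders give a second view of the same picture: the bond order of N9-C5 at the transition state, 0.44, is smaller than that of C6-C2, 0.65, and the bond order of C3-C2 at the transition state, 0.47, and that of N9-C5, 0.44, are about the same. As shares of each bond's change, C6-C2 has made 33% of its change in bond order at the transition state, and N9-C5 has made 58% of its change in bond order. On these two bonds set side by side: the blind forecast that C6-C2 would be further along than N9-C5 at the transition state has the numbers leaning against it: they put N9-C5 ahead, though not by enough on every measure for a firm call. Across all three, the three breaking bonds have made 47% of their change in bond order on average at the transition state, and the saddle point is central.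

Now the energies. The calculation finds a barrier above the reactant that comes to 77.6 kcal/mol. Regarding that height, the blind forecast of 57.0 kcal/mol for the barrier was 20.6 kcal/mol too low. The two sides compare through a reaction energy that comes to -7.3 kcal/mol. For the back reaction this leaves a reverse barrier of 85.0 kcal/mol above the products' complex.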